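`CC/[C:7]([CH:5]=[CH2:8])=[CH:2]/[CH:4]=[CH:3]\[CH3:6]>>CC[C:7](=[CH:5]/[CH3:8])/[CH:2]=[CH:4]\[CH:3]=[CH2:6]`

`Oc1ccc(/[C:7]([CH:5]=[CH2:8])=[CH:2]/[CH:4]=[CH:3]\[CH3:6])cc1>>Oc1ccc([C:7](=[CH:5]/[CH3:8])/[CH:2]=[CH:4]\[CH:3]=[CH2:6])cc1`

As drawn, from left to right, either reaction is a [1,7]-sigmatropic hydrogen shift.

Both the ethyl member and the 4-hydroxyphenyl member are built on the same open chain of seven carbons, running C8, C5, C7, C2, C4, C3, C6. Each reactant is a conjugated triene with its double bonds at C5-C8, C2-C7 and C3-C4, a methylene end at C8 and a methyl end at C6. In both reactions the H6-C6 bond breaks and the H6-C8 bond forms, so H6 passes from one end of the chain to the other. Along the chain, C5-C8, C2-C7 and C3-C4 each drop to a single bond, while C6-C3, C4-C2 and C7-C5 each rise to a double bond. The carbon skeleton stays connected in the same sequence. The one group that is changed stands on C7: an ethyl group in the ethyl member, and in the 4-hydroxyphenyl member a benzene ring carrying a hydroxyl group para to C7. This position is further off from both bonds to H6: C5 lies between C7 and C8, and C2, C4 and C3 lie between C7 and C6. Each product is again an open-chain triene, now with a methylene end at C6 and a methyl end at C8.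

No lower barrier is named where the two lie within 1.0 kcal/mol; either member's barrier starts from the reactant at its lowest located minimum; the numbers compared are electronic energies at B3LYP-D3(BJ)/def2-SVP; the energies in both media rest on the geometries optimised in the gas phase. In the gas phase, the ethyl member has a barrier of 22.9 kcal/mol and the 4-hydroxyphenyl member one of 21.8 kcal/mol, a gap of 1.1 kcal/mol with the 4-hydroxyphenyl member as the lower. The ethyl member's barrier stands at 23.3 kcal/mol and the 4-hydroxyphenyl member's at 22.0 kcal/mol in a conductor-like polarizable continuum model of toluene: the 4-hydroxyphenyl member has the lower barrier, by 1.3 kcal/mol. Set against the gas phase, the conductor-like model of toluene moves the ethyl member's barrier by +0.4 kcal/mol and the 4-hydroxyphenyl member's by +0.2 kcal/mol; the gap, the 4-hydroxyphenyl member's barrier less the ethyl member's, goes from -1.1 kcal/mol to -1.3 kcal/mol: a move of 0.2 kcal/mol. Across 164 counted pairs of 66 reactions in this class, 0.3 kcal/mol is the median size of a barrier's move and 0.1 kcal/mol that of a gap's; eight of ten gaps move by 0.3 kcal/mol or less; where the gap is called in the gas phase, in 102 pairs, the order holds in the conductor-like model of toluene in 98, turns in none and is too close to call in 4; this pair is among those counted. With a further pair of the class in view, the gap in the gas phase stands for the gap in the conductor-like model of toluene, give or take 0.3 kcal/mol in eight cases of ten; a barrier by itself moves by 0.3 kcal/mol in the median, at least twice as far as a gap (0.1 kcal/mol); these numbers are on the change of medium alone, not on how true the continuum model is. This pair's gap moves by 0.2 kcal/mol, within the allowance of 0.3 kcal/mol; the order of the two holds, with the 4-hydroxyphenyl member the lower in the gas phase as in the conductor-like model of toluene.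

How often such an estimate holds was counted on some computed cases of the class; for further cases it may hold less often.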